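Two bonds have to be broken, and none made between atoms that were apart, in `C[C@]1(C2CC2)C[C@H:8]2[N:5]=[N:2][C@:1]1(C)[N:3]=[N:7]2>>C[C@]1(C2CC2)C[CH:8]=[N:5][N:2]=[C:1]1C.[N:7]#[N:3]`: C1-N3 and N7-C8 break. The reactant holds C1 and C8 together by three links: N2 and N5, joined to each other by a double bond; N3 and N7, likewise joined by a double bond; and a chain of two carbons. C1 carries a methyl group, and C8 carries a hydrogen. The chain carbon bonded to C1 is quaternary, with a methyl group and a cyclopropyl group on it, and the chain carbon bonded to C8 is a methylene. N3-N7 rises to a triple bond in the departing dinitrogen. In the organic product, C1-N2 rises to a double bond at the carbon that keeps its methyl group, C8-N5 rises to a double bond at the carbon that keeps its hydrogen, and N5-N2 drops to a single bond. This ring has six atoms, two of them nitrogen.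

30 reactions that we have computed ourselves make up a card (a summary in numbers, counted over reactions of one class) of this reaction's class: each is, as drawn, a retro-Diels-Alder loss of dinitrogen from the bridged adduct of an azine and an alkene or allene; these reactions all start from the adduct of 3-methyl-1,2,4,5-tetrazine, pyridazine or a 1,2,4-triazine, and a monosubstituted alkene, an (E)-1,2-disubstituted alkene, a 1,1-disubstituted alkene or a cyclopropene; they have 13 to 15 non-hydrogen atoms in all. The level is ωB97M-V/def2-TZVP//B3LYP-D3(BJ)/def2-SVP in the gas phase, the energies are electronic, and a barrier counts from the minimum at the reactant end of the path. The card's barriers have a median of 10.2 kcal/mol; eight of ten lie between 9.3 kcal/mol and 12.6 kcal/mol. As an estimate for a member left out, the median of the others has a mean absolute error of 1.1 kcal/mol; for 83% of the members it lies within two kcal/mol. Estimated from the other members alone, this reaction's barrier is 10.2 kcal/mol. The calculation on this reaction itself puts the barrier at 12.6 kcal/mol. Of the card's barriers eight in ten fill a range, and this one lies at its upper edge, within 0.1 kcal/mol of that end. The estimate is 2.4 kcal/mol too low; this miss is larger than the card's mean error, 1.1 kcal/mol. Of the two breaking bonds the card counts, in each reaction, the shorter and the longer; at the saddle point, for the shorter breaking bond (N7-C8 here) eight of ten of the card's reactions have 1.77 Å to 1.81 Å, the card estimates 1.80 Å, and the calculation gives 1.80 Å; for the longer breaking bond (C1-N3 here) eight of ten of the card's reactions have 1.83 Å to 1.88 Å, the card estimates 1.84 Å, and the calculation gives 1.83 Å.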